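The reactant `C/[N:5]=[CH:3]/[O:8][c:2]1ccccn1` carries a six-membered pyridine ring on O8, joined through the ring carbon C2, which sits directly next to the ring nitrogen. O8 is also bonded to C3, a carbon with one hydrogen, and C3 is double-bonded to N5, which bears a methyl group. The step as drawn is `C/[N:5]=[CH:3]/[O:8][c:2]1ccccn1>>C[N:5]([CH:3]=[O:8])[c:2]1ccccn1`. As drawn, from left to right, this step is a Chapman rearrangement. Comparing the two sides, C2-N5 forms and C2-O8 breaks, so the ring passes from O8 to N5, while O8-C3 rises to a double bond and C3-N5 drops to a single bond.

From these structures the forecaster reasoned that N5 would use its lone pair to attack C2. It reasoned that the ring nitrogen beside C2 would take up negative charge as N5 adds. The forecaster expected this to stabilise the part of the path where C2-N5 would be forming and C2-O8 would still be largely intact. N5 should then bond to C2 well before O8 would leave. The forecaster concluded that the path would run as a formation stage followed by a cleavage stage through a single saddle point. It argued that the heavy bond reorganisation and the late breaking of C2-O8 would put the transition state around the middle of the path. The forecaster expected the tight cyclic arrangement of C2, O8, C3 and N5 to weigh on the barrier. It reasoned that the activated ring would ease that barrier relative to an unactivated aryl group.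

Turning to the calculation, energies are given in electronic energy at B3LYP-D3(BJ)/def2-SVP in the gas phase, unless something else is named, and a barrier is counted from the minimum at the reactant end of the path. For the bonds discussed below, by bond order is meant the Wiberg bond order in the IAO basis.

Where does the transition state lie? The transition state comes at 35% of the stretch of the path in which the bonds change. The blind forecast that the transition state would be central holds: judged by how far the bond changes have come, the transition state is central. For C2-N5 and C2-O8 at this saddle point, at 35% of the stretch of the path in which the bonds change the electronic energy at B3LYP-D3(BJ)/def2-SVP in the gas phase is 38.9 kcal/mol above the minimum at the reactant end of the path, with C2-N5 at 1.85 Å (bond order 0.48), C2-O8 at 1.73 Å (0.53). The climb to this saddle point comes out as a barrier of 38.9 kcal/mol in electronic energy above the minimum at the reactant end of the path at B3LYP-D3(BJ)/def2-SVP in the gas phase. Beside it stands a barrier of 40.5 kcal/mol in electronic energy above the minimum at the reactant end of the path at ωB97M-V/def2-TZVP//B3LYP-D3(BJ)/def2-SVP in the gas phase. On the height of the climb, the blind forecast of 31.0 kcal/mol for the barrier in electronic energy above the minimum at the reactant end of the path at B3LYP-D3(BJ)/def2-SVP in the gas phase lies 7.9 kcal/mol under the calculated value.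

How do C2-N5 and C2-O8 stand against each other at the transition state? C2-O8 and C2-N5 are about equally far along at the transition state. Taking each bond alone, C2-N5 is half changed at 38% of the stretch of the path in which the bonds change, and C2-O8 is half changed at 37% of that stretch. As to the sequence of these two bonds, the blind forecast that C2-N5 would change before C2-O8 along the path stays open: the calculation does not settle it. The forecast that the path would run in two stages does not hold: the path runs in one stage.

Then, for the same pair of bonds C2-N5 and C2-O8, at 76% of the stretch of the path in which the bonds change the electronic energy at B3LYP-D3(BJ)/def2-SVP in the gas phase is 1.4 kcal/mol above the minimum at the reactant end of the path, with C2-N5 at 1.49 Å (bond order 0.92), C2-O8 at 2.26 Å (0.04). At 76% of that stretch the path is not yet at its end: the energy there lies 26.3 kcal/mol above the minimum at the product end of the path. The calculation gives a -24.9 kcal/mol reaction energy in electronic energy between the minima at the two ends of the path at B3LYP-D3(BJ)/def2-SVP in the gas phase.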